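Both paths begin from the same two molecules, the terminal alkyne `CC(C)(C1OCCO1)[C:1]#[CH:8]` and its partner `C[S:7][OH:5]`. The far end of the alkyne is a five-membered ring with two oxygen atoms, attached to a quaternary carbon that also bears two methyl groups. That quaternary carbon is bonded to C1, and the terminal carbon C8 carries one hydrogen. In the partner, S7 bears a methyl group and is bonded to O5, and O5 carries H5. On either route O5-H5 breaks, S7 bonds to one alkyne carbon and H5 bonds to the other. C1-C8 is drawn triple in the alkyne and double in each product. In each product, sulfur bears its methyl group and a doubly bonded oxygen, and the alkyne has become an alkene.

The fork lies in which carbon receives which atom. The terminal path is drawn as `CC(C)(C1OCCO1)[C:1]#[CH:8].C[S:7][OH:5]>>CC(C)(C1OCCO1)/[CH:1]=[CH:8]/[S@:7](C)=[O:5]`. Here C8-S7 forms and C1-H5 forms, leading to `C[S@](=O)/C=C/C(C)(C)C1OCCO1`. The internal path is drawn as `CC(C)(C1OCCO1)[C:1]#[CH:8].C[S:7][OH:5]>>CC(C)(C1OCCO1)[C:1](=[CH2:8])[S@:7](C)=[O:5]`. Here C1-S7 forms and C8-H5 forms, leading to `C=C([S@](C)=O)C(C)(C)C1OCCO1`. Three things stay open between these two routes, and for them by bond order is meant the Wiberg bond order in the IAO basis, by charge the IAO charge, at B3LYP-D3(BJ)/def2-SVP. How far has each changing bond come at each transition state? How high is each barrier, and how far apart do the two lie? Where do the two saddle points differ?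

The terminal path comes first. Its optimised saddle point has C1-H5 at 1.44 Å and C8-S7 at 2.35 Å and O5-H5 at 1.17 Å at the transition state of the sulfur at less substituted carbon path. Hydrogen is in transit here, and the two bonds to H5 are the pair to compare: at the transition state of the sulfur at less substituted carbon path, O5-H5 and C1-H5 are about equally far along. The internal path brings the matching bonds, with C8-H5 at 1.46 Å and C1-S7 at 2.42 Å and O5-H5 at 1.14 Å at the transition state of the sulfur at more substituted carbon path. The same pair to hydrogen comes up on this route, and C8-H5 and O5-H5 are about equally far along at the transition state of the sulfur at more substituted carbon path.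

With both saddle points in view, the energies come next. Energies are given in electronic energy at ωB97M-V/def2-TZVP//B3LYP-D3(BJ)/def2-SVP in the gas phase and a barrier is counted from the separated molecules, unless something else is named. Both paths share their starting molecules, and in the calculation the barrier in electronic energy above the separated molecules at ωB97M-V/def2-TZVP//B3LYP-D3(BJ)/def2-SVP in the gas phase on the sulfur at more substituted carbon path, 12.8 kcal/mol, and that on the sulfur at less substituted carbon path, 13.3 kcal/mol, are about the same. Expressed as a gap, the barrier in electronic energy above the separated molecules at ωB97M-V/def2-TZVP//B3LYP-D3(BJ)/def2-SVP in the gas phase of the sulfur at less substituted carbon path and that of the sulfur at more substituted carbon path lie 0.5 kcal/mol apart, which counts as about the same. Does either path stand apart? The sulfur at more substituted carbon path and the sulfur at less substituted carbon path lie too close to name a winner.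

Where does each saddle point stand along its own path? The transition state of the sulfur at less substituted carbon path is central, while the transition state of the sulfur at more substituted carbon path is early. Part of the reacting core can be set aside: the two paths are about the same in the O5-H5 distance, the charge on O5 and the charge on H5, all at the transition state. The alkyne carbons and sulfur remain. The terminal path shows C1 with a charge of -0.16 e at the transition state of the sulfur at less substituted carbon path and C8 with a charge of -0.22 e. The internal path shows C8 with a charge of -0.36 e at the transition state of the sulfur at more substituted carbon path and C1 with a charge of -0.02 e. At sulfur, the charge on S7 at the transition state of the sulfur at less substituted carbon path, 0.63 e, is more positive than that at the transition state of the sulfur at more substituted carbon path, 0.60 e.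

Beyond the saddle points lie the two products, and the reaction energy in electronic energy between the separate, relaxed molecules of the two sides at ωB97M-V/def2-TZVP//B3LYP-D3(BJ)/def2-SVP in the gas phase on the sulfur at less substituted carbon path, -31.9 kcal/mol, is lower than that on the sulfur at more substituted carbon path, -29.4 kcal/mol. The functional used for the geometries offers a second view of the barriers. There the terminal path has a 6.3 kcal/mol barrier in electronic energy above the separated molecules at B3LYP-D3(BJ)/def2-SVP in the gas phase on the sulfur at less substituted carbon path. The internal path has a 5.3 kcal/mol barrier in electronic energy above the separated molecules at B3LYP-D3(BJ)/def2-SVP in the gas phase on the sulfur at more substituted carbon path.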